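`Br[c:3]1o[cH:7][cH:1][cH:9]1.C/[CH:2]=[CH:4]/C=O`

Which bonds have to be made, and which have to give way? C3-C4 forms and C7-C2 forms; these are the two new bonds between `Br[c:3]1o[cH:7][cH:1][cH:9]1` and `C/[CH:2]=[CH:4]/C=O`. Inside the five-membered ring of the bromofuran, C3-C9 drops to a single bond and C1-C7 drops to a single bond, while C9-C1 rises to a double bond. In the enal, C4-C2 drops to a single bond. C3 carries the bromine, C2 the methyl group and C4 the aldehyde group, so the product `C[C@@H:2]1[C@H:7]2O[C@:3](Br)([CH:9]=[CH:1]2)[C@H:4]1C=O` holds bromine and aldehyde on neighbouring carbons, with the ring oxygen as a bridge from C3 to C7. At the saddle point the reacting atoms form a ring of six atoms; its shape is exo, with the enal s-cis.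

What has to be settled before any energy means anything? The convention: what follows is electronic energy at B3LYP-D3(BJ)/def2-SVP in the gas phase wherever nothing else is named, with each barrier counted from the separated molecules. The saddle point and the minima on both sides were optimised at B3LYP-D3(BJ)/def2-SVP; every other level named below is a single point on those structures.

How high is the barrier at the level that found the structures? The answer there is a barrier of 17.9 kcal/mol in electronic energy above the separated molecules at B3LYP-D3(BJ)/def2-SVP in the gas phase. What does a second basis set with the same functional give? The single points yield a barrier of 17.3 kcal/mol in electronic energy above the separated molecules at B3LYP-D3(BJ)/6-31G(d)//B3LYP-D3(BJ)/def2-SVP in the gas phase. And another functional in the first basis set? Here comes a barrier of 14.8 kcal/mol in electronic energy above the separated molecules at PBE0-D3(BJ)/def2-SVP//B3LYP-D3(BJ)/def2-SVP in the gas phase. A third functional, again in that basis set, brings a barrier of 20.8 kcal/mol in electronic energy above the separated molecules at ωB97X-D/def2-SVP//B3LYP-D3(BJ)/def2-SVP in the gas phase. With its second basis set, the result is a barrier of 24.6 kcal/mol in electronic energy above the separated molecules at ωB97X-D/def2-TZVP//B3LYP-D3(BJ)/def2-SVP in the gas phase.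

Where does the product lie against the separate reactants? The geometry's own level has a -7.8 kcal/mol reaction energy in electronic energy between the separate, relaxed molecules of the two sides at B3LYP-D3(BJ)/def2-SVP in the gas phase. The next level in the same order has a -10.0 kcal/mol reaction energy in electronic energy between the separate, relaxed molecules of the two sides at B3LYP-D3(BJ)/6-31G(d)//B3LYP-D3(BJ)/def2-SVP in the gas phase. Then there is a -16.4 kcal/mol reaction energy in electronic energy between the separate, relaxed molecules of the two sides at PBE0-D3(BJ)/def2-SVP//B3LYP-D3(BJ)/def2-SVP in the gas phase. The last two levels return a -13.4 kcal/mol reaction energy in electronic energy between the separate, relaxed molecules of the two sides at ωB97X-D/def2-SVP//B3LYP-D3(BJ)/def2-SVP in the gas phase and a -9.0 kcal/mol reaction energy in electronic energy between the separate, relaxed molecules of the two sides at ωB97X-D/def2-TZVP//B3LYP-D3(BJ)/def2-SVP in the gas phase.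

How far does each barrier stand from that of the geometry's own level, and on which side? Set against B3LYP-D3(BJ)/def2-SVP, B3LYP-D3(BJ)/6-31G(d)//B3LYP-D3(BJ)/def2-SVP moves the barrier, counted from the separated molecules, by 0.5 kcal/mol, which counts as about the same, both in electronic energy in the gas phase. Set against B3LYP-D3(BJ)/def2-SVP, PBE0-D3(BJ)/def2-SVP//B3LYP-D3(BJ)/def2-SVP lowers the barrier, counted from the separated molecules, by 3.1 kcal/mol, both in electronic energy in the gas phase. Set against B3LYP-D3(BJ)/def2-SVP, ωB97X-D/def2-SVP//B3LYP-D3(BJ)/def2-SVP raises the barrier, counted from the separated molecules, by 2.9 kcal/mol, both in electronic energy in the gas phase. Set against B3LYP-D3(BJ)/def2-SVP, ωB97X-D/def2-TZVP//B3LYP-D3(BJ)/def2-SVP raises the barrier, counted from the separated molecules, by 6.7 kcal/mol, both in electronic energy in the gas phase.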